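Bonds to settle in `C=[C:4](C(=O)O)/[C:8](=[CH:9]/N)[NH2:7]>>C=[C:4](C(=O)O)[CH:9](N)[C-:8]=[NH2+:7]`: C4-C9 has to be made and C8-C4 has to be broken. This step is classed by the bonds that change in it: a carbon-carbon bond forms, a carbon-carbon bond breaks, a carbon-nitrogen single bond becomes a double bond and a carbon-carbon double bond becomes a single bond; the other members are steps that start from one molecule, taken from a public data set and computed anew, that share this pattern. In the steps of one class the same bonds change and the same ones share an atom; the members have at most 10 non-hydrogen atoms.

The reactant is one open-chain molecule, a diene: a methylene end doubly bonded to C4, C4 singly bonded to C8, and C8 doubly bonded to C9. C4 also carries a carboxylic acid group. C8 carries the amino group of N7, with its two hydrogens. C9 carries one hydrogen and a second amino group, which has no label. C4 and C9 share C8 as a neighbour and have no bond to each other. At the saddle point, three of the four labelled atoms form a ring, and the other labelled atom lies outside it. C8-N7 rises to a double bond and C8-C9 drops to a single bond. What is new in the product starts at C9, now a saturated carbon bearing C4, C8, its hydrogen and its amino group. C8 now bears only C9 and N7 and is drawn with a formal negative charge, while N7 is drawn with a formal positive charge.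

Both barriers count from the minimum at the reactant end of the path, at B3LYP-D3(BJ)/def2-SVP, with geometries and harmonic frequencies of that level, as an ideal gas at 298.15 K and 1 atm; in this class one molecule passes through the saddle point. From electronic to Gibbs free energy a barrier adds three changes: zero-point energy, thermal enthalpy, and entropy times minus the temperature. In electronic energy the barrier is 61.7 kcal/mol, in free energy 60.2 kcal/mol: this step's correction comes to -1.5 kcal/mol. The class is counted over 110 steps: their median correction is -1.6 kcal/mol, and four in five of them fall between -2.5 kcal/mol and -0.8 kcal/mol; the step told here lies inside that range. On a further step of the class take 1.6 kcal/mol off the electronic barrier and keep a margin of 0.9 kcal/mol: that held in at least four of five counted steps. The rule's answer for this step is 60.1 kcal/mol, the calculated barrier 60.2 kcal/mol; they part by 0.1 kcal/mol: inside the margin.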